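In `C[Si:1](C)(C)[C:4](c1ccc(F)cc1)=[O:2]>>C[Si:1](C)(C)[O:2][C:4]c1ccc(F)cc1`, Si1-O2 forms. In the same step, Si1-C4 breaks. The step drawn here, read from left to right, is a 1,2-shift of silicon from carbon to oxygen in an acylsilane. The reactant, `C[Si:1](C)(C)[C:4](=[O:2])c1ccc(F)cc1`, is a neutral molecule built round C4, a carbonyl carbon with three neighbours: O2 through a double bond, Si1 through a single bond, and a ring carbon of a phenyl group. The fluorine stands on that ring, para to the carbon bonded to C4. Si1 carries three methyl groups besides C4, and O2 is a terminal oxygen, bonded to C4 alone. The product, `C[Si:1](C)(C)[O:2][C:4]c1ccc(F)cc1`, is a neutral isomer of the reactant and, as drawn, a siloxycarbene. C4 has two neighbours on this side, O2 and the same ring carbon, and it bears no hydrogen and no formal charge. O2 now stands between Si1 and C4 as a two-coordinate oxygen. Si1 has O2 as its fourth neighbour in place of C4. C4-O2 drops to a single bond. Each reaction energy is taken between the reactant and the product, each at its lowest located minimum; only the level of the energy changes: the geometries are those of B3LYP-D3(BJ)/def2-SVP; all energies are electronic energies in the gas phase. The reaction energy of this step is 27.7 kcal/mol at B3LYP-D3(BJ)/def2-SVP, 21.3 kcal/mol at ωB97M-V/def2-TZVP; the shift is -6.4 kcal/mol. For this class (105 counted steps), the shift has its median at -6.6 kcal/mol; -6.9 kcal/mol to -6.3 kcal/mol holds eight of ten; this step is among those counted and lies inside that span. As to a further step of the class, its reaction energy at B3LYP-D3(BJ)/def2-SVP less 6.6 kcal/mol stands for the one at ωB97M-V/def2-TZVP, with a margin of 0.3 kcal/mol, as far as that span reaches from the median; it is the shift's spread that the margin measures: how near either level comes to the true value is another matter. For this step the rule yields 27.7 kcal/mol less 6.6 kcal/mol, that is 21.1 kcal/mol, where ωB97M-V/def2-TZVP gives 21.3 kcal/mol; 0.2 kcal/mol apart, inside the margin.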